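Which carbon of the triple bond in `C#CC(C)(C)C(=O)N(C)C` takes the sulfur when `CSO` adds across it?

With labels, the alkyne is `CN(C)C(=O)C(C)(C)[C:1]#[CH:7]`. C1 is the inner alkyne carbon, attached to a quaternary carbon that carries two methyl groups and the dimethylamide group. C7 is the terminal alkyne carbon and bears one hydrogen. The partner, labelled `C[S:2][OH:4]`, has a methyl group and O4 on S2, and O4 carries H4. Each end of the triple bond can accept S2, and H4 then has to reach the opposite end.

The fork is therefore a matter of which carbon receives which atom. The sulfur at more substituted carbon path is drawn as `CN(C)C(=O)C(C)(C)[C:1]#[CH:7].C[S:2][OH:4]>>CN(C)C(=O)C(C)(C)[C:1](=[CH2:7])[S@@:2](C)=[O:4]`. Here C1-S2 forms, C7-H4 forms and O4-H4 breaks, all in the same step. The product is `[CH2:7]=[C:1]([S@@:2](C)=[O:4])C(C)(C)C(=O)N(C)C`, in which C1 bears the sulfur and C7 has become a methylene end with two hydrogens. The sulfur at less substituted carbon path is drawn as `CN(C)C(=O)C(C)(C)[C:1]#[CH:7].C[S:2][OH:4]>>CN(C)C(=O)C(C)(C)/[CH:1]=[CH:7]/[S@:2](C)=[O:4]`. Here C7-S2 forms, C1-H4 forms and O4-H4 breaks. The product is `CN(C)C(=O)C(C)(C)/[CH:1]=[CH:7]/[S@:2](C)=[O:4]`, in which each of the two alkene carbons carries one hydrogen. On both paths O4 stays on S2, the S2-O4 bond goes from single to double, and the triple bond between C1 and C7 ends as a double bond. The two carbon labels swap roles between the paths: C1 takes S2 in one and H4 in the other, and C7 does the reverse.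

Three questions are open. What lengths do the changing bonds reach at each transition state? How high is each barrier? And in what do the two transition states differ?

Take the lengths in turn. Addition of sulfur at C1 leads to a saddle point with C7-H4 at 1.46 Å and C1-S2 at 2.38 Å and O4-H4 at 1.15 Å at the transition state of the sulfur at more substituted carbon path. Addition of sulfur at C7 leads to a saddle point with C1-H4 at 1.45 Å and C7-S2 at 2.34 Å and O4-H4 at 1.16 Å at the transition state of the sulfur at less substituted carbon path.

The energies come next. Unless something else is named, barriers are counted from the separated molecules and given in electronic energy, in the gas phase, at ωB97M-V/def2-TZVP//B3LYP-D3(BJ)/def2-SVP. For the two barriers, from the sulfur at less substituted carbon path to the sulfur at more substituted carbon path the barrier in electronic energy above the separated molecules at ωB97M-V/def2-TZVP//B3LYP-D3(BJ)/def2-SVP in the gas phase goes down by 3.8 kcal/mol, from 14.1 kcal/mol to 10.3 kcal/mol. On that comparison, the sulfur at more substituted carbon path is favoured over the sulfur at less substituted carbon path, of the paths computed.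

What separates the two saddle points? The electronic description needs its convention here: charges are IAO charges and bond orders are Wiberg bond orders in the IAO basis, at B3LYP-D3(BJ)/def2-SVP. On the atoms and the hydrogen in transit, the two paths are about the same in the O4-H4 distance, the charge on S2, the charge on O4 and the charge on H4, all at the transition state. The two alkyne carbons are the next thing to inspect. With sulfur going to C1, the calculation has C1 with a charge of -0.04 e at the transition state of the sulfur at more substituted carbon path and C7 with a charge of -0.37 e. With sulfur going to C7, it has C1 with a charge of -0.18 e at the transition state of the sulfur at less substituted carbon path and C7 with a charge of -0.23 e.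

How is the transfer of H4 balanced on each path? O4-H4 and C7-H4 are about equally far along at the transition state of the sulfur at more substituted carbon path, and at the transition state of the sulfur at less substituted carbon path, O4-H4 and C1-H4 are about equally far along. Seen along the whole reaction coordinate, the transition state is central in both paths.

The two products offer a further comparison: the reaction energy in electronic energy between the separate, relaxed molecules of the two sides at ωB97M-V/def2-TZVP//B3LYP-D3(BJ)/def2-SVP in the gas phase on the sulfur at less substituted carbon path, -30.3 kcal/mol, and that on the sulfur at more substituted carbon path, -30.1 kcal/mol, are about the same. Beside the gap given above stands a second pair of barriers: the barrier in electronic energy above the separated molecules at B3LYP-D3(BJ)/def2-SVP in the gas phase on the sulfur at more substituted carbon path, 3.9 kcal/mol, is lower than that on the sulfur at less substituted carbon path, 7.8 kcal/mol.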